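I start with what the forecaster could see. It had the two drawn molecules, the bonds that change, and the question. It had no energy, no length, no bond order.

I lay out the pieces myself. Partner A is `[CH2:5]=[N+:7](C)[N-:9]C(C)=O`, which bears C5, N7 and N9, and partner B is `C[C:1]#[C:8]OC`, which bears C1 and C8. The drawn reaction is `CC(=O)[N-:9][N+:7](C)=[CH2:5].CO[C:8]#[C:1]C>>CO[C:8]1=[C:1](C)[N:9](C(C)=O)[N:7](C)[CH2:5]1`. Two new bonds close a five-membered ring. C5-C8 forms. N9-C1 forms. In the drawing N7 carries the positive formal charge and N9 the negative one. An acetyl group sits on N9. A methoxy group sits on C8 and a methyl group on C1.

Now the forecaster's argument, kept brief. The forecaster pictured C5 as the electron-seeking end of the dipole and N9 as the electron-giving end. The forecaster reasoned that the methoxy oxygen pushes electron density toward C1. It reasoned that each new bond would therefore join two atoms of like polarity. The forecaster expected this pairing to take away the usual help from charge transfer. It thought that the acetyl group would also dampen the reactivity of N9. So the barrier should stand above that of a well-paired addition, yet it should stay within reach of a ring closure in one act.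

On geometry, the forecaster argued that polarity would help neither bond. The methylene end at C5 was expected to let the carbon-carbon contact close in more. The contact from N9 to the methyl-bearing C1 should stay the longer of the two. The forecaster judged that both distances would lie between contact and bond, and it concluded that the transition state would be central.

Now I go to the saddle point. It is a true one, with a single imaginary frequency of 331i cm-1. I take the carbon-carbon contact: the optimised structure has C5-C8 measuring 2.13 Å at the transition state. The forecast of 2.15 Å for C5-C8 came out 0.02 Å too long, which counts as a hit. Then the nitrogen side, where I find N9-C1 measuring 2.55 Å. For this distance, the forecast of 2.35 Å for N9-C1 came out 0.20 Å too short.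

Next I need the height. One convention before any energy: the level is ωB97M-V/def2-TZVP//B3LYP-D3(BJ)/def2-SVP in the gas phase and the energies are given in electronic energy with zero-point energy, unless something else is named; a barrier is counted from the complex of the two partners. The climb comes out as a barrier in electronic energy with zero-point energy above the complex of the two partners at ωB97M-V/def2-TZVP//B3LYP-D3(BJ)/def2-SVP in the gas phase that comes to 16.4 kcal/mol. As for that height, the blind forecast of 19.0 kcal/mol for the barrier in electronic energy with zero-point energy above the complex of the two partners at ωB97M-V/def2-TZVP//B3LYP-D3(BJ)/def2-SVP in the gas phase came out 2.6 kcal/mol too high.

One question is left: where on the path does the saddle point sit? I need a definition for that: by bond order is meant the Wiberg bond order in the IAO basis, by charge the IAO charge, at B3LYP-D3(BJ)/def2-SVP. In the calculation, C5-C8 stands at 32% of its change in bond order at the transition state, and N9-C1 stands at 18% of its change in bond order. Averaged, the two forming bonds have made 25% of their change in bond order on average. On the position of the saddle point, the blind forecast that the transition state would be central does not hold: this is an early transition state.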